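`CCC[N:5]([C:9](C)=[O:4])[Si:2](C)(C)C>>CCC/[N:5]=[C:9](\C)[O:4][Si:2](C)(C)C`

`C[C:9](=[O:4])[N:5](C(F)(F)F)[Si:2](C)(C)C>>C/[C:9]([O:4][Si:2](C)(C)C)=[N:5]\C(F)(F)F`

The two reactions drawn here belong to one class: read from left to right, each is a 1,3-shift of a silyl group from nitrogen to oxygen.

What stays the same in the propyl member and the trifluoromethyl member is the reacting core: an acetyl group and a trimethylsilyl group, both on the nitrogen N5. C9 carries a methyl group and the double bond to O4, and Si2 carries three methyl groups. Each reactant is an amide with silicon on its nitrogen. In both reactions, the bond Si2-O4 forms and the bond Si2-N5 breaks. N5-C9 rises to a double bond, and C9-O4 drops to a single bond. The one group that is changed is the remaining substituent on N5: a propyl chain in the propyl member, a trifluoromethyl group in the trifluoromethyl member. It sits directly on N5, an atom that loses its bond to silicon, and it is one atom away from C9. None of the bonds inside this group is drawn as changing. The products are silyl imidates, with silicon now on oxygen and the propyl chain or the trifluoromethyl group still on N5.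

The kind of energy and the level stay the same throughout: electronic energy, at B3LYP-D3(BJ)/def2-SVP; either member's barrier starts from the reactant at its lowest located minimum; no lower barrier is named where the two lie within 1.0 kcal/mol; one set of geometries, from the gas phase, serves both media.

In the gas phase the barrier is 18.0 kcal/mol for the propyl member and 15.3 kcal/mol for the trifluoromethyl member; the gap is 2.7 kcal/mol, and the lower barrier is the trifluoromethyl member's.

In a conductor-like polarizable continuum model of acetonitrile, the propyl member has a barrier of 19.1 kcal/mol and the trifluoromethyl member one of 15.6 kcal/mol: the two lie 3.5 kcal/mol apart, and the trifluoromethyl member has the lower barrier.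

Between the gas phase and the conductor-like model of acetonitrile the two barriers move by +1.1 kcal/mol (the propyl member) and +0.3 kcal/mol (the trifluoromethyl member); taken as the trifluoromethyl member's barrier less the propyl member's, the gap is -2.7 kcal/mol in the gas phase and -3.5 kcal/mol in the conductor-like model of acetonitrile, a move of 0.8 kcal/mol.

Taking the counted pairs of the class together, 244 pairs of 171 reactions, barriers move by 0.8 kcal/mol in the median, gaps by 0.2 kcal/mol, each taken without its sign; in eight of ten pairs the gap moves by 0.5 kcal/mol at most; among the 162 pairs with a called gap in the gas phase the order is the same in the conductor-like model of acetonitrile for 152, the other way round for none and too close to call for 10; the count takes in this pair too.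

If a further pair of this class is in question, the gap in the gas phase carries over to the conductor-like model of acetonitrile as it is, within 0.5 kcal/mol in eight cases of ten; the barriers themselves move at least twice as far: 0.8 kcal/mol in the median against 0.2 kcal/mol; these numbers leave aside how near the continuum model comes to the truth.

Here the gap moves by 0.8 kcal/mol, which is beyond the allowance of 0.5 kcal/mol; and the order stands: the lower barrier is the trifluoromethyl member's in the gas phase and in the conductor-like model of acetonitrile.

How often such an estimate holds was counted on some computed cases of the class; for further cases it may hold less often.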